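Two ring ketones stand side by side: the fluoro member `C[C:5]1=[C:8](F)[CH2:9][C:3](=[O:2])[CH2:7]1` and the cyclopentyl member `C[C:5]1=[C:8](C2CCCC2)[CH2:9][C:3](=[O:2])[CH2:7]1`. Each is a five-membered ring with one ketone and one double bond. The carbonyl carbon C3 sits between two methylene carbons, C7 and C9. C5 carries a methyl group and is double-bonded to C8, and C8 carries the group that varies. That group thus sits next to C9, one of the two carbons that lose their bond to C3.

What has to happen in the step? C9-C3 breaks, C7-C3 breaks, and C3 leaves with O2 as carbon monoxide. C9-C8 gains double-bond character, C5-C7 gains double-bond character, C3-O2 rises to a triple bond, and C5-C8 drops to a single bond. What stays behind is a diene, `C=C(C)C(=C)F` in the fluoro member and `C=C(C)C(=C)C1CCCC1` in the cyclopentyl member.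

What should the group on C8 do to the barrier? The forecaster reasoned that the cyclopentyl group would feed electron density into the growing diene and help with the radical character developing at C9. It reasoned that fluorine would withdraw electron density from C8 and hence from C9, and that this would make C9-C3 harder to loosen. The forecaster thought that fluorine would likewise give up part of its comfort in the reactant on moving to the central carbon of a forming diene. The forecaster concluded that the cyclopentyl member would have the lower barrier. It reasoned that the gap would stay limited because C8 was not one of the bond-breaking atoms.

Now the energies: unless something else is named, an energy here is an electronic energy at ωB97M-V/def2-TZVP on geometries from B3LYP-D3(BJ)/def2-SVP in the gas phase, and a barrier is counted from the reactant at its lowest located minimum. On the order of the two members, the blind forecast that the cyclopentyl member would have the lower barrier does not hold: the barrier in electronic energy above the reactant at its lowest located minimum at ωB97M-V/def2-TZVP//B3LYP-D3(BJ)/def2-SVP in the gas phase for the cyclopentyl member, 58.7 kcal/mol, is higher than that for the fluoro member, 56.9 kcal/mol. In the calculation, the barrier in electronic energy above the reactant at its lowest located minimum at ωB97M-V/def2-TZVP//B3LYP-D3(BJ)/def2-SVP in the gas phase of the fluoro member lies 1.8 kcal/mol below that of the cyclopentyl member. The blind forecast of 2.0 kcal/mol for the gap by which the cyclopentyl member would lie below the other, both barriers taken in electronic energy above the reactant at its lowest located minimum at ωB97M-V/def2-TZVP//B3LYP-D3(BJ)/def2-SVP in the gas phase, came out 3.8 kcal/mol too large.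

How do the two breaking bonds stand at the saddle point, C9-C3 beside the varied group and C7-C3 on the far side of C3? Bond orders are Wiberg bond orders in the IAO basis and charges are IAO charges, at B3LYP-D3(BJ)/def2-SVP. At the transition state of the fluoro member, C9-C3 and C7-C3 are about equally far along, and at the transition state of the cyclopentyl member, C7-C3 and C9-C3 are about equally far along. The transition state is central in both members. Next come the broader measures of the saddle point: the two members are about the same in the mean share of their change in bond order that the two breaking bonds have made, the charge on C7, the charge on C3 and the synchronicity, all at the transition state.

Where does each step end? Both end at a diene beside carbon monoxide, and the reaction energy in electronic energy between the separate, relaxed molecules of the two sides at ωB97M-V/def2-TZVP//B3LYP-D3(BJ)/def2-SVP in the gas phase for the cyclopentyl member, 27.4 kcal/mol, is higher than that for the fluoro member, 23.1 kcal/mol. The method behind the geometries has its own pair of barriers: the barrier in electronic energy above the reactant at its lowest located minimum at B3LYP-D3(BJ)/def2-SVP in the gas phase for the cyclopentyl member, 56.4 kcal/mol, is higher than that for the fluoro member, 54.4 kcal/mol.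

What differs at the saddle point itself? The atom to look at is C9, the neighbour of C8. The charge on C9 at the transition state of the fluoro member, -0.32 e, is more negative than that at the transition state of the cyclopentyl member, -0.27 e.

Does the charge on C9 at the transition state go along with the barrier here?

In this pair the lower barrier in electronic energy above the reactant at its lowest located minimum at ωB97M-V/def2-TZVP//B3LYP-D3(BJ)/def2-SVP in the gas phase goes with the more negative charge on C9 at the transition state.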